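`O=c1o[cH:3][cH:1][cH:8][c:7]1C(F)(F)F.CO[C:9]#[CH:6]>>CO[C:9]1=[CH:6][C@@:7]2(C(F)(F)F)C(=O)O[C@@H:3]1[CH:1]=[CH:8]2`

`C[c:7]1c(=O)o[cH:3][cH:1][cH:8]1.CO[C:9]#[CH:6]>>CO[C:9]1=[CH:6][C@@:7]2(C)C(=O)O[C@@H:3]1[CH:1]=[CH:8]2`

Each of the two reactions drawn here, read from left to right, is a Diels-Alder reaction of a 2-pyrone with an alkyne.

One group separates the two drawings, and it sits on C7: the trifluoromethyl member carries a trifluoromethyl group there, the methyl member a methyl group. Everything else is common to both. The ring partner is a pyrone, a six-membered ring of five carbons and one oxygen, with a carbonyl group on the carbon beside that oxygen. Going round from the ring oxygen, the atoms are C3, C1, C8 and C7, and C7 closes back to the carbonyl carbon. The other partner is methoxyacetylene: C9 bears the methoxy group and C6 bears a hydrogen.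

Two bonds form, C7-C6 and C3-C9, and no bond is drawn as breaking. In the drawn products, C8-C1 is a double bond, C7-C8 and C1-C3 are single bonds, and C6-C9 is a double bond.

The changed group stands directly on a reacting atom: C7 gains a bond to C6 and becomes a bridgehead carbon, holding the group, C6, C8 and the carbonyl carbon. C3 is the other bridgehead, holding a hydrogen, the ring oxygen, C1 and C9. Each product is a bridged bicyclic lactone: the carbonyl carbon and the ring oxygen form one bridge between C7 and C3, C8 and C1 a second, C6 and C9 a third.

No structure is optimised anew for either level: the geometries are those of B3LYP-D3(BJ)/def2-SVP; the zero of both barriers is the separated molecules; no lower barrier is named where the two lie within 1.0 kcal/mol; the numbers compared are electronic energies in the gas phase.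

At B3LYP-D3(BJ)/def2-SVP, the trifluoromethyl member has a barrier of 16.6 kcal/mol and the methyl member one of 17.9 kcal/mol: the trifluoromethyl member has the lower one, by 1.3 kcal/mol.

The trifluoromethyl member's barrier stands at 20.6 kcal/mol and the methyl member's at 21.0 kcal/mol at B3LYP-D3(BJ)/def2-TZVP; at 0.4 kcal/mol apart the two are too close to call.

With the change of level the trifluoromethyl member's barrier moves by +4.0 kcal/mol and the methyl member's by +3.1 kcal/mol; the methyl member's barrier less the trifluoromethyl member's makes a gap of +1.3 kcal/mol before the change and of +0.4 kcal/mol after, a move of 0.9 kcal/mol.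

With 533 pairs of 315 reactions of this class counted, by size, the median move is 3.7 kcal/mol for a barrier and 0.5 kcal/mol for a gap, and eight gaps of ten move by 1.0 kcal/mol or less; counted over the 344 pairs whose gap is called at B3LYP-D3(BJ)/def2-SVP: the same order at B3LYP-D3(BJ)/def2-TZVP in 296, the other order in none, too close to call in 48; this pair is one of those counted.

Where a further pair of the class comes in, the gap at B3LYP-D3(BJ)/def2-TZVP is usually found within 1.0 kcal/mol of the gap at B3LYP-D3(BJ)/def2-SVP; a single barrier is another matter: its median move, 3.7 kcal/mol, is at least twice the gap's, 0.5 kcal/mol; the 1.0 kcal/mol comes from the spread of the gaps' moves and holds nothing of the error of either level.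

The gap of this pair moves by 0.9 kcal/mol, which lies within the 1.0 kcal/mol of eight in ten; the order of the two is called at B3LYP-D3(BJ)/def2-SVP and too close to call at B3LYP-D3(BJ)/def2-TZVP.

How often such an estimate holds was counted on some computed cases of the class; for further cases it may hold less often.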